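`C#[C:1][CH:9](C)[OH:8].O=[C:5]=[O:3]`

What sits at the reacting atoms? C9 of the alcohol bears a methyl group, a hydrogen, the hydroxyl group of O8 and H8, and the ethynyl group, which is attached through C1. The partner is carbon dioxide, whose central carbon is C5 and one of whose two oxygens is O3. As drawn, the step is `C#[C:1][CH:9](C)[OH:8].O=[C:5]=[O:3]>>C[CH:9]=[O:8].C#[C:1][C:5](=O)[OH:3]`. Sorted by what happens to the bonds, this step stands with steps that start from two molecules, from a public data set, recomputed alike, in which likewise a carbon-carbon bond forms, a hydrogen-oxygen bond forms, a carbon-carbon bond breaks, a hydrogen-oxygen bond breaks, a carbon-oxygen single bond becomes a double bond and a carbon-oxygen double bond becomes a single bond. In the steps of one class the same bonds change and the same ones share an atom; the members have at most 10 non-hydrogen atoms.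

Which bonds are lost in the alcohol? Two bonds break there: C9-C1, which joins the ethynyl group to the alcohol carbon, and O8-H8, the bond of the hydroxyl group.

Which bonds are new? Two bonds form, both to carbon dioxide: C5-C1 and O3-H8.

What happens to the two carbon-oxygen bonds? C9-O8 rises to a double bond, and C5-O3 drops to a single bond.

What do the reacting atoms bear in the products? In acetaldehyde, C9 is a carbonyl carbon bearing the methyl group and its hydrogen. In propiolic acid, C5 bears the ethynyl group, a carbonyl oxygen and the new hydroxyl group of O3 and the former H8.

What shape do the reacting atoms take at the saddle point? They form a ring of six atoms.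

The geometries come from B3LYP-D3(BJ)/def2-SVP; the barriers, electronic energies in the gas phase, count from the separated molecules. -4.2 kcal/mol: by so much this step's barrier moves from B3LYP/def2-SVP, 50.6 kcal/mol, to B3LYP-D3(BJ)/def2-SVP, 46.4 kcal/mol. Of its class 119 steps are computed alike: for them that move has a median of -6.4 kcal/mol, and eight of ten lie between -8.1 kcal/mol and -5.0 kcal/mol: this step lies over the upper end of that span. For a next step of this class computed alike, add the class's median to its barrier at B3LYP/def2-SVP and allow 1.7 kcal/mol either way for the barrier at B3LYP-D3(BJ)/def2-SVP: eight of ten or more of the counted steps lay inside. Left as it stands, this step's 50.6 kcal/mol at B3LYP/def2-SVP lies 4.2 kcal/mol from its barrier at B3LYP-D3(BJ)/def2-SVP; the class's median added gives a sum of 44.2 kcal/mol, 2.2 kcal/mol away: outside the allowance. This step belongs to the 119 steps counted.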